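On seeing the two structures, the forecaster thought of a ring closure in which the two new bonds would develop unevenly. The molecules are `C[CH:8]=[C:7]=O` and `C[C:9]#[C:1]C`, and the product `C[C:1]1=[C:9](C)[CH:8](C)[C:7]1=O` holds a ring of four carbon atoms, so two carbon-carbon bonds must form between them: C7-C1 and C8-C9. In the labelled drawing, `C[CH:8]=[C:7]=O.C[C:9]#[C:1]C>>C[C:9]1=[C:1](C)[C:7](=O)[CH:8]1C`, C7 bears the oxygen atom and C8 bears a methyl group and a hydrogen atom. C1 and C9 are the two ends of the triple bond, each with a methyl group.

Which carbon would be attacked? The forecaster reasoned that C7 should be the electrophilic site, since it carries the carbonyl oxygen. It pictured the pi bond between C1 and C9 attacking an empty orbital at that carbon. The forecaster expected C7-C1 to be a fairly developed bond at the transition state, and it expected C8-C9 to be still long there.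

How high would the barrier be? The forecaster argued that the methyl groups on C1 and C9 should help by stabilising positive charge growing on C9. It thought that the methyl group on C8 would dampen the electrophilic character of its molecule and push the barrier back up. It also assumed that bending a linear triple bond should be costly, so that the climb would remain a serious one.

Where along the path would the transition state lie? The forecaster reasoned that one bond would be developed while the other would only be starting, and that the triple bond would be only partly bent. It guessed a place in the middle of the coordinate.

Now to the calculation, and to names for the two molecules: partner A is `C[CH:8]=[C:7]=O`, which bears C7 and C8, and partner B is `C[C:9]#[C:1]C`, which bears C1 and C9. The reacting atoms C7, C8, C9 and C1 form a ring of four atoms at the transition state.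

The geometry comes before the energy. The optimised saddle point has C7-C1 measuring 1.68 Å at the transition state. For this bond, the forecast of 2.00 Å for C7-C1 came out 0.32 Å too long. Across the ring, the same structure shows C8-C9 measuring 2.62 Å. The forecast of 2.75 Å for C8-C9 came out 0.13 Å too long, which counts as a hit. For reference, the finished ring has C7-C1 measuring 1.49 Å at the product end of the path and C8-C9 measuring 1.53 Å.

How far have the bonds come in terms of electrons? A word on definitions: the charges are IAO charges and the bond orders are of Wiberg's kind, in the IAO basis, at B3LYP-D3(BJ)/def2-SVP. By that count, C7-C1 has made 61% of its change in bond order at the transition state, and C8-C9 has made 22% of its change in bond order. Over both, the two forming bonds have made 42% of their change in bond order on average. On the place of the saddle point along the path, the blind forecast that the transition state would be central holds: the transition state is central.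

What does reaching this geometry cost? The convention for energies is this: barriers are counted from the separated molecules; unless something else is named they are given in electronic energy, in the gas phase, at ωB97M-V/def2-TZVP//B3LYP-D3(BJ)/def2-SVP. At the level of the geometry, the 30.0 kcal/mol of electronic energy to distort partner A, the 11.1 kcal/mol of electronic energy to distort partner B and the electronic interaction energy of -23.8 kcal/mol between them add up to the barrier of 17.3 kcal/mol in electronic energy above the separated molecules at B3LYP-D3(BJ)/def2-SVP in the gas phase. With the refined single-point energy the calculation arrives at a barrier in electronic energy above the separated molecules at ωB97M-V/def2-TZVP//B3LYP-D3(BJ)/def2-SVP in the gas phase that comes to 23.6 kcal/mol. Against that value, the blind forecast of 27.0 kcal/mol for the barrier in electronic energy above the separated molecules at ωB97M-V/def2-TZVP//B3LYP-D3(BJ)/def2-SVP in the gas phase came out 3.4 kcal/mol too high.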